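The bonds to be made and broken, between the labelled atoms, are those of `COC(=O)[C:4]1=[C:8](C2CCC2)[O:10][C:6](=[O:3])[C:9]1=[O:7]>>COC(=O)[C:4]([C:8](C1CCC1)=[O:10])=[C:9]=[O:7].[C-:6]#[O+:3]`. As drawn, from left to right, this step is a loss of carbon monoxide from a furan-2,3-dione to an alpha-oxoketene.

The reactant is a five-membered ring made up of C4, C8, O10, C6 and C9, with O10 as its one oxygen member. Going round it, C4 and C8 share a carbon-carbon double bond, C8 is bonded to O10, O10 to the carbonyl carbon C6, C6 to the carbonyl carbon C9, and C9 back to C4. O3 is the carbonyl oxygen on C6, and O7 is the carbonyl oxygen on C9. Outside the ring, C4 carries the methyl ester group and C8 carries a cyclobutyl group. Neither group has a bond that changes in this step.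

O10-C6 and C6-C9 break, and these are the two bonds that hold C6 in the ring. No new bond joins atoms that were apart in the reactant: every other change lies in a bond already present. C6 leaves with O3 as its sole partner, and C6-O3 rises to a triple bond in carbon monoxide, the other product. The five-membered ring is gone from the open-chain product `COC(=O)[C:4](=[C:9]=[O:7])[C:8](=[O:10])C1CCC1`. In it, O10-C8 rises to a double bond, making C8 a ketone carbon that bears the cyclobutyl group. C4-C8 drops to a single bond, and C9-C4 rises to a double bond, so that C4 bears the ester group, C8 and the ketene carbon C9. The drawn double bond between C9 and O7 stands on both sides of the arrow.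

Electronic energies in the gas phase, barriers from the reactant at its lowest located minimum; both levels on geometries from B3LYP-D3(BJ)/def2-SVP. This step's barrier is 29.3 kcal/mol at B3LYP/def2-SVP and 28.2 kcal/mol at B3LYP-D3(BJ)/def2-SVP: it moves by -1.1 kcal/mol. Over 219 steps of the class, computed alike, that change has a median of -0.5 kcal/mol; its middle eight tenths run from -1.0 kcal/mol to -0.2 kcal/mol: this step lies under the lower end of that span. Between B3LYP/def2-SVP and B3LYP-D3(BJ)/def2-SVP the class's median move is small, -0.5 kcal/mol: on a next step of this class computed alike it is the allowance that counts: 0.5 kcal/mol around the barrier at B3LYP/def2-SVP with the median added, as in eight of ten or more of these steps. Tried on this step: 28.8 kcal/mol expected, 28.2 kcal/mol found at B3LYP-D3(BJ)/def2-SVP: off by 0.6 kcal/mol, outside the allowance.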